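Begin at the reactant end of the path, before any bond has started to change. You have two separate molecules there, and the whole step reads `CC(=O)[N-:8][N+:3](C)=[CH2:4].CC(=O)[C:9]#[CH:6]>>CC(=O)[N:8]1[N:3](C)[CH2:4][CH:6]=[C:9]1C(C)=O`. The step drawn here, read from left to right, is a 1,3-dipolar cycloaddition of an azomethine imine to an alkyne.

What are the two molecules? Take `[CH2:4]=[N+:3](C)[N-:8]C(C)=O` to start with. Its reacting chain runs through three atoms: N8, N3 and C4. N8 carries the formal negative charge and N3 the formal positive charge, and N3 is doubly bonded to C4, a methylene end with two hydrogens and no other group. What sits on the nitrogen atoms? N8 bears an acetyl group, and N3 bears a methyl group.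

Now the partner, `[CH:6]#[C:9]C(C)=O`. Here C9 and C6 are joined by a triple bond. C6 is the terminal carbon and bears one hydrogen, and C9 bears an acetyl group.

Which atoms have to meet? Read the labels across the arrow. The two ends of the chain, C4 and N8, each find one carbon of the triple bond. C4 goes to C6, the carbon with the hydrogen, and N8 goes to C9, the carbon with the acetyl group. So two bonds form in this one step: C4-C6 forms and N8-C9 forms. The other two changes are changes of bond order. C4-N3, a double bond in the azomethine imine, drops to a single bond. C6-C9, a triple bond in the alkyne, drops to a double bond. The two nitrogen atoms stay bonded to each other throughout, and at the product end the formal charges on N8 and N3 are gone.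

What do you hold at that end? The product `CC(=O)[C:9]1=[CH:6][CH2:4][N:3](C)[N:8]1C(C)=O` is a five-membered ring of two nitrogen atoms and three carbon atoms. Walk round it: N8, N3, C4, C6, C9, and back to N8. N3 keeps its methyl group and N8 its acetyl group. C4 is now a ring methylene. C6 keeps its hydrogen, C9 keeps its acetyl group, and the ring double bond lies between those two carbons.

How far a bond has come means the share that it has made of its change in Wiberg bond order between the path's two ends; energies are electronic, at B3LYP-D3(BJ)/def2-SVP, in the gas phase, counted from the complex of the two partners. 7.2 kcal/mol is the barrier, -56.8 kcal/mol the reaction energy. The saddle point in numbers: C4-C6 2.11 Å (bond order 0.36) and N8-C9 2.56 Å (bond order 0.15). The 57 steps of its class, computed alike, have a median of 24% for how far the two forming bonds have come at the saddle point, and eight of ten lie between 23% and 26%; here it is 24% on the mean: this step lies at that median. Cut in two at their median reaction energy, -58.7 kcal/mol, these steps part so: the more downhill half has its saddle points at a median of 24%, the other half at 25%: in this class the two halves do not part clearly; this step is of the less downhill half. Three classes computed alike, in the order of their median reaction energies, each with that median and with the median of how far the bonds have come at its saddle points: this step's own class, 57 steps: -58.7 kcal/mol, 24%; 90 steps of the kind a Wolff rearrangement: -23.2 kcal/mol, 40%; 49 steps of the kind a loss of carbon monoxide from a pyrrole-2,3-dione to an imidoylketene: +39.7 kcal/mol, 75%. At the more reliable ωB97M-V/def2-TZVP the median reaction energy for the Wolff rearrangement would be about -33 kcal/mol in place of -23.2 kcal/mol. At ωB97M-V/def2-TZVP the median reaction energy for the loss of carbon monoxide from a pyrrole-2,3-dione to an imidoylketene would be about +31 kcal/mol in place of +39.7 kcal/mol.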